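Student: How do the two hydrogens get from the alcohol onto the imine in this step?

Tutor: Let us start with the drawing and read it slowly: `[CH3:8][OH:1].C/[N:5]=[CH:9]/CCc1ccccc1>>[CH2:8]=[O:1].C[NH:5][CH2:9]CCc1ccccc1`. On the left stands the alcohol `[CH3:8][OH:1]`. Its carbon C8 carries the oxygen O1 and three hydrogens, one of which is H8, and O1 carries H1. Beside it stands the imine `C/[N:5]=[CH:9]/CCc1ccccc1`. Its nitrogen N5 carries a methyl group and a double bond to C9, and C9 carries one hydrogen and a two-carbon chain that ends in a phenyl ring. So the alcohol brings one hydrogen on its carbon and one on its oxygen, and the imine brings a carbon and a nitrogen joined by a double bond, with no hydrogen on the nitrogen. As drawn, from left to right, this step is an uncatalysed transfer of two hydrogens from an alcohol to an imine.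

Now compare the two sides of the drawing. H8 leaves C8 and ends on C9, and H1 leaves O1 and ends on N5. Two bonds form, H8-C9 and H1-N5, and two break, H8-C8 and O1-H1. C8-O1 rises to a double bond in `C=O`, and C9-N5 drops to a single bond in the amine `CNCCCc1ccccc1`. The drawing leaves the timing open, and the height of the path with it.

To follow the path we need two conventions. Unless something else is named, an energy here is an electronic energy at B3LYP-D3(BJ)/def2-SVP in the gas phase, and a barrier is counted from the complex of the two partners. The charges are IAO charges and the bond orders are of Wiberg's kind, in the IAO basis.

Now to the path itself, from the reactant end. Where does the transition state lie? The transition state lies at 46% of the stretch of the path in which the bonds change, and judged by how far the bond changes have come, the transition state is central. Watch H1 between O1 and N5, and H8 between C8 and C9, at that spot: at 46% of the stretch of the path in which the bonds change the electronic energy at B3LYP-D3(BJ)/def2-SVP in the gas phase is 32.4 kcal/mol above the complex of the two partners, with H8-C9 at 1.55 Å (bond order 0.32), H1-N5 at 1.12 Å (0.64), H8-C8 at 1.28 Å (0.61), O1-H1 at 1.42 Å (0.25).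

Which of the two new bonds has come further there? At the transition state, H1-N5 is further along than H8-C9. And of the two bonds that break, which one has come further? At the transition state, H8-C8 is less advanced than O1-H1. Does each hydrogen keep the same pace in leaving and in arriving? At the transition state, O1-H1 and H1-N5 are about equally far along, and at the transition state, H8-C8 and H8-C9 are about equally far along.

How high is this saddle point? The path's own figure is a 32.4 kcal/mol barrier in electronic energy above the complex of the two partners at B3LYP-D3(BJ)/def2-SVP in the gas phase. Beside it stands a 37.8 kcal/mol barrier in electronic energy above the complex of the two partners at ωB97M-V/def2-TZVP//B3LYP-D3(BJ)/def2-SVP in the gas phase.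

Do H1 and H8 travel together, or one after the other? Along the path H1-N5 changes before H8-C9, and along the path O1-H1 changes before H8-C8. Along the path the bonds change in one stage.

Past the saddle point, look again at H8 on C9 and H1 on N5, where at 77% of the stretch of the path in which the bonds change the electronic energy at B3LYP-D3(BJ)/def2-SVP in the gas phase is 18.9 kcal/mol above the complex of the two partners, with H8-C9 at 1.15 Å (bond order 0.78), H1-N5 at 1.02 Å (0.82), H8-C8 at 1.71 Å (0.14), O1-H1 at 1.68 Å (0.08). At 77% of that stretch the path is not yet at its end: the energy there lies 11.1 kcal/mol above the minimum at the product end of the path. The calculation gives a reaction energy of 7.8 kcal/mol in electronic energy between the minima at the two ends of the path at B3LYP-D3(BJ)/def2-SVP in the gas phase.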